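`c1coc([C:6]([O:1][CH2:2][CH:7]=[CH2:3])=[S:9])c1`

Start with what the drawing offers. C6 carries a furan ring, S9 by a double bond and O1 by a single bond. O1 carries the allyl group: C2 is its methylene end, C2 is joined to C7, and C7 is double bonded to the far end, C3. The reaction as drawn is `c1coc([C:6]([O:1][CH2:2][CH:7]=[CH2:3])=[S:9])c1>>c1coc([C:6](=[O:1])[S:9][CH2:3][CH:7]=[CH2:2])c1`.

As drawn, from left to right, this step is a concerted [3,3] rearrangement of an O-allylic thiono compound to the S-allylic thiolo compound.

Read the two sides against each other. S9-C3 is the new bond and O1-C2 breaks. C6-O1 rises to a double bond while S9-C6 drops to a single bond. In the allyl part, C2-C7 rises to a double bond and C7-C3 drops to a single bond. At the transition state the reacting atoms form a ring of six atoms, in the boat form.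

What would a chemist guess from these structures alone? The forecaster reasoned that trading the weak carbon-sulfur double bond for a carbonyl should release plenty of energy. It expected an early transition state on that account. Sulfur should be able to engage C3 from a long way off. The forecaster expected O1-C2 to start changing before S9-C3. It expected both bonds to be coupled in a single stage through one transition state. For the height, the forecaster judged that this step should be easier than the all-carbon case. It thought the furyl group on C6 should lower the barrier somewhat. It reasoned that the boat shape would raise the barrier again.

Now the path. What follows is electronic energy at B3LYP-D3(BJ)/def2-SVP in the gas phase wherever nothing else is named, with each barrier counted from the minimum at the reactant end of the path. The bond orders are of Wiberg's kind, in the IAO basis.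

Watch the atoms S9, C3, O1 and C2: 1% into the stretch of the path in which the bonds change, the electronic energy at B3LYP-D3(BJ)/def2-SVP in the gas phase stands at 15.6 kcal/mol above the minimum at the reactant end of the path; S9-C3 is 2.80 Å long (bond order 0.06), O1-C2 is 1.49 Å long (0.85).

How many stages does the path run in? The blind forecast that the path would run in one stage holds: the path has a single stage.

Where does the transition state lie? The transition state comes at 37% of the stretch of the path in which the bonds change. The blind forecast that the transition state would be early does not hold: the two forming and breaking bonds have made 43% of their change in bond order at the transition state, on average: by that measure (under 40% early, over 60% late) it is central; where it lies on the way, in per cent of the stretch, is another measure.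

Do O1-C2 and S9-C3 change together or one after the other? The blind forecast that O1-C2 would change before S9-C3 along the path has the numbers leaning its way: they put O1-C2 ahead, though not by enough on every measure for a firm call. At the saddle point, O1-C2 is further along than S9-C3 at the transition state. Bond by bond, O1-C2 reaches half of its change at 36% of the stretch of the path in which the bonds change. For the new bond, S9-C3 reaches half of its change at 49% of that stretch.

How high is the climb? The top comes out as a barrier of 32.4 kcal/mol in electronic energy above the minimum at the reactant end of the path at ωB97M-V/def2-TZVP//B3LYP-D3(BJ)/def2-SVP in the gas phase. Beside it stands a barrier of 27.8 kcal/mol in electronic energy above the minimum at the reactant end of the path at B3LYP-D3(BJ)/def2-SVP in the gas phase. The blind forecast of 27.0 kcal/mol for the barrier in electronic energy above the minimum at the reactant end of the path at B3LYP-D3(BJ)/def2-SVP in the gas phase was 0.8 kcal/mol too low, which counts as a hit.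

Now the same atoms again, S9, C3, O1 and C2: 97% into the stretch of the path in which the bonds change, the electronic energy at B3LYP-D3(BJ)/def2-SVP in the gas phase stands at 7.9 kcal/mol above the minimum at the reactant end of the path; S9-C3 is 1.98 Å long (bond order 0.89), O1-C2 is 2.46 Å long (0.03).

The point at 97% of that stretch is not the path's end: its energy stands 17.7 kcal/mol above the minimum at the product end of the path. The step has a reaction energy in electronic energy between the minima at the two ends of the path at B3LYP-D3(BJ)/def2-SVP in the gas phase that comes to -9.8 kcal/mol.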